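Start with the drawn structures. In `CCC(=O)c1ccc([C:2]#[N+:1][S-:8])cc1` a benzene ring carries two groups opposite each other: a propanoyl group and the chain C2, N1, S8. C2 is bonded to that ring and triply bonded to N1, which has a formal positive charge, and S8 stands at the end of the chain with a formal negative charge. The partner, `Cl[C:7]#[CH:4]`, is a two-carbon alkyne: C7 bears the chlorine and C4 bears the hydrogen.

What can these two molecules do? The ends of the chain, C2 and S8, can each bond to one alkyne carbon, and there are two ways to pair them. In the substituted carbon at carbon path, `CCC(=O)c1ccc([C:2]#[N+:1][S-:8])cc1.Cl[C:7]#[CH:4]>>CCC(=O)c1ccc(-[c:2]2[n:1][s:8][cH:4][c:7]2Cl)cc1`, C2-C7 forms and S8-C4 forms. In the substituted carbon at sulfur path, `CCC(=O)c1ccc([C:2]#[N+:1][S-:8])cc1.Cl[C:7]#[CH:4]>>CCC(=O)c1ccc(-[c:2]2[n:1][s:8][c:7](Cl)[cH:4]2)cc1`, C2-C4 forms and S8-C7 forms. Each product holds a five-membered ring. The two rings differ in the place of the chlorine: beside the aryl-bearing ring carbon in `CCC(=O)c1ccc(-c2nscc2Cl)cc1`, beside sulfur in `CCC(=O)c1ccc(-c2cc(Cl)sn2)cc1`.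

Which pairing should have the lower barrier? The forecaster reasoned that S8 should be the soft end of the chain with the large coefficient in the occupied frontier orbital. It thought that the aryl ketone would make C2 the more electrophilic end. The forecaster reasoned that chlorine would donate lone-pair density into the triple bond and put the large lobe of the unoccupied frontier orbital on C7. Those orbitals should pair S8 with C7 and C2 with C4. The forecaster pictured the aryl ring pushing against the chlorine in a forming C2-C7 bond. The forecaster expected that the substituted carbon at sulfur path would have the lower barrier.

Unless something else is named, an energy here is an electronic energy at ωB97M-V/def2-TZVP on geometries from B3LYP-D3(BJ)/def2-SVP in the gas phase, and a barrier is counted from the separated molecules. The blind forecast that the substituted carbon at sulfur path would have the lower barrier does not hold: the barrier in electronic energy above the separated molecules at ωB97M-V/def2-TZVP//B3LYP-D3(BJ)/def2-SVP in the gas phase on the substituted carbon at carbon path, 12.2 kcal/mol, and that on the substituted carbon at sulfur path, 12.3 kcal/mol, are about the same. Put as a gap, the barrier in electronic energy above the separated molecules at ωB97M-V/def2-TZVP//B3LYP-D3(BJ)/def2-SVP in the gas phase of the substituted carbon at sulfur path and that of the substituted carbon at carbon path lie 0.1 kcal/mol apart, which counts as about the same. The substituted carbon at carbon path and the substituted carbon at sulfur path lie too close to name a winner.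

What do the two transition states look like? The charges are IAO charges and the bond orders are of Wiberg's kind, in the IAO basis, at B3LYP-D3(BJ)/def2-SVP. For the place on the path, the transition state is early in both paths. Next come the two forming bonds of each path. S8-C4 and C2-C7 are about equally far along at the transition state of the substituted carbon at carbon path, and C2-C4 and S8-C7 are about equally far along at the transition state of the substituted carbon at sulfur path. Synchronicity puts a figure on that balance: the synchronicity at the transition state of the substituted carbon at sulfur path, 0.98, is larger than that at the transition state of the substituted carbon at carbon path, 0.91. The two paths are about the same in the mean share of their change in bond order that the two forming bonds have made, the charge on C2 and the charge on S8, all at the transition state.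

What charge do the two alkyne carbons carry? The calculation finds C7 with a charge of -0.16 e at the transition state of the substituted carbon at carbon path, next to C4 with a charge of -0.21 e. The rival pairing shows C7 with a charge of -0.10 e at the transition state of the substituted carbon at sulfur path, next to C4 with a charge of -0.27 e.

And the two products? The reaction energy in electronic energy between the separate, relaxed molecules of the two sides at ωB97M-V/def2-TZVP//B3LYP-D3(BJ)/def2-SVP in the gas phase on the substituted carbon at carbon path, -91.2 kcal/mol, and that on the substituted carbon at sulfur path, -91.5 kcal/mol, are about the same.

How far do the barriers depend on the method? The barrier in electronic energy above the separated molecules at B3LYP-D3(BJ)/def2-SVP in the gas phase on the substituted carbon at carbon path, 8.6 kcal/mol, and that on the substituted carbon at sulfur path, 8.6 kcal/mol, are about the same.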